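Here is the step as drawn, and you begin with what sits on and next to the reacting atoms: `O=[N+]([O-])c1cccc(-c2cc[c:4]([N+:6]#[C-:3])cc2)c1>>O=[N+]([O-])c1cccc(-c2cc[c:4]([C:3]#[N:6])cc2)c1`. What does the ring carbon C4 carry on the left? It carries the isocyano group, bonded through its nitrogen N6, and the terminal carbon C3 stands at the outer end of that group. A triple bond joins N6 and C3, with a formal positive charge on N6 and a formal negative charge on C3. What stands next to C4? Two ring carbons, each with a hydrogen, so neither position beside the reacting carbon bears a substituent. Para to C4 the ring is joined to a second benzene ring, and that second ring has a nitro group meta to the link between the two rings.

Now read the right-hand side. C3 is now bonded to C4, N6 stands at the outer end, and the group is a cyano group. The two atoms of the group have traded places on the ring carbon. Which bonds change, then? C4-C3 forms and C4-N6 breaks: one bond made, one bond lost, both at C4. The triple bond between C3 and N6 is drawn on both sides, and the formal charges on those two atoms are gone on the right. Everything else stands unchanged: the link between the rings, the ring hydrogens, the nitro group with its own formal charges. Reactant and product are isomers, so no atom enters and none leaves. Your question is how high the pass is between these two structures.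

Energies are electronic, at B3LYP-D3(BJ)/def2-SVP; the barrier is counted from the minimum at the reactant end of the path; each number in a solvent rests on single points at the gas-phase geometries and is set against the gas phase; 0.5 kcal/mol or less counts as about the same. In the calculation, the path from the isocyano compound to the cyano compound has a barrier of 42.1 kcal/mol in the gas phase. With the conductor-like model, acetonitrile raises the barrier by 0.2 kcal/mol; toluene raises it by 0.1 kcal/mol: both count as about the same as in the gas phase. With SMD, acetonitrile lowers the barrier by 0.6 kcal/mol; toluene lowers it by 0.3 kcal/mol: the second counts as about the same as in the gas phase. Between the conductor-like model and SMD the barrier differs most for acetonitrile: by 0.8 kcal/mol, SMD's being the lower. Charges are IAO charges. The labelled atoms are C4, the ring carbon that carries the group, and C3 and N6, the carbon and the nitrogen of the isocyano group; at them C4-C3 forms and C4-N6 breaks. Signs aside, the labelled atoms bear about as much charge at the transition state as at the reactant end of the path. Take 100 steps computed alike whose labelled atoms bear about as much charge, signs aside, at the transition state: acetonitrile in the conductor-like model lowers the barrier in 54 of them, leaves it about the same in 33 and raises it in 13; this step is among the 33 with about the same barrier; in SMD acetonitrile lowers this step's barrier.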